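How high a barrier stands between the two structures you are about to see? Look at the drawing: `C([CH:3]=[CH2:4])N(c1[c:1]nn(S(=O)(=O)c2ccc(cc2)C(F)(F)F)c1)C(c1ncccc1)=O>>S(=O)(c1ccc(cc1)C(F)(F)F)(=O)n1n[c:1]2[C@@H:3]([CH2:4])CN(c2c1)C(c1ncccc1)=O`

The drawing shows a five-membered ring closure by an aryl radical onto an allyl group.

What do you read off the left side? C1 is the carbon with the open valence, in a ring of five atoms that holds two nitrogens. One ring nitrogen carries a sulfonyl group, and that group bears an aryl ring with a trifluoromethyl group. The ring carbon next to C1 carries an amide nitrogen, which holds the pyridylcarbonyl group and the allyl group with its C3=C4 double bond.

Which bonds change? One bond forms, C3-C1, and nothing breaks. C4-C3 falls to a single bond. On the right, a new ring of five atoms has appeared, and C4 is a methylene carbon with the open valence, outside that ring.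

So what does the transition state look like? How long is the forming bond there, and how does C4-C3 compare with its two neighbours in the picture? The computation gives C3-C1 measuring 2.24 Å at the transition state, with C4-C3 at 1.35 Å in the transition state. The outer structures give a C4-C3 distance of 1.32 Å in the path's first minimum, C4-C3 at 1.48 Å at the path's product end and C3-C1 at 1.50 Å at the product end of the path.

Now the energies. For these, barriers start from the starting minimum, as gas-phase electronic energy. OrbMol v2 (a neural network potential) yielded geometries and energies.

How high is the climb, then? The step has a 4.7 kcal/mol barrier. And where does it finish? The ring closure comes with a reaction energy of -32.8 kcal/mol, from one end of the path to the other. A single starting conformer stands behind the barrier. The potential was built to copy ωB97M-V with def2-TZVPD.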